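Which bonds have to be made and broken in `C[C@@H:3]1[CH:7]=[C:9](C=O)[O:5]1>>C/[CH:3]=[CH:7]/[C:9](C=O)=[O:5]`?

The step drawn here, read from left to right, is a four-electron ring opening of a 2H-oxete.

O5-C3 breaks, and no pair of atoms gains a new link. The reactant `C[C@@H:3]1[CH:7]=[C:9](C=O)[O:5]1` is a four-membered ring of O5, C3, C7 and C9, with a double bond between C7 and C9. The product `C/[CH:3]=[CH:7]/[C:9](=[O:5])C=O` is an open chain. Along the chain, C7-C3 rises to a double bond, C9-C7 drops to a single bond, and O5-C9 rises to a double bond. In the oxete, C3 carries a methyl group and a hydrogen and is a stereocentre, C7 carries a hydrogen, and C9 carries a formyl group. On the product side, the methyl group on C3 and C9 on C7 stand trans across the new double bond, the stereocentre is gone, and O5 is a ketone oxygen on C9, next to the formyl group.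

The energies are electronic, in the gas phase; reaction energies are differences between the reactant and the product, each at its lowest located minimum; one set of geometries, optimised at B3LYP-D3(BJ)/def2-SVP, serves both levels. From B3LYP-D3(BJ)/def2-SVP to ωB97M-V/def2-TZVP this step's reaction energy goes from -26.9 kcal/mol to -23.7 kcal/mol: a shift of +3.2 kcal/mol. Over 319 counted steps of this class, the same change of level shifts the reaction energy by +4.3 kcal/mol in the median, by +2.6 kcal/mol to +5.8 kcal/mol in eight of ten; this step is among those counted and lies inside that span. As to a further step of the class, the estimate of the reaction energy at ωB97M-V/def2-TZVP is the value at B3LYP-D3(BJ)/def2-SVP plus 4.3 kcal/mol, allowing 1.7 kcal/mol, as far as that span reaches from the median; what the margin covers is the shift's spread among the counted steps, not the error of either level. On this step: -26.9 kcal/mol plus 4.3 kcal/mol gives -22.6 kcal/mol, against -23.7 kcal/mol at ωB97M-V/def2-TZVP, a gap of 1.1 kcal/mol, inside the margin.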